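`N[C:8](C[CH2:3][CH:2]=O)=[O:4]`

Let us put the bonds on the board by their labels. C3-C8 forms. C2-O4 forms. C3-C2 breaks. And C8-O4, drawn double in the amide, drops to a single bond. The whole change is `N[C:8](C[CH2:3][CH:2]=O)=[O:4]>>N[C:8]1([O:4][CH:2]=O)C[CH2:3]1`.

Now the molecule itself. The reactant `N[C:8](=[O:4])C[CH2:3][CH:2]=O` is an open chain with a primary amide at one end and an aldehyde at the other, and two methylene groups between them. C8 is the amide carbon and O4 its oxygen. C2 is the aldehyde carbon, and C3 is the methylene carbon next to it. In the product `N[C:8]1([O:4][CH:2]=O)C[CH2:3]1` the formyl carbon C2 hangs on O4, so we have a formate ester, and C3 is joined to C8, so a three-membered carbon ring closes; C8 carries the amino group, the ester oxygen and both ring methylenes. In effect the formyl group moves from carbon to oxygen while its old partner takes hold of the amide carbon.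

At the saddle point the reacting atoms C2, C3, C8 and O4 form a ring of four atoms. That leaves us with questions. How high does the energy go? Where on the path does the transition state lie? And how far has each of the three bonds come when we get there?

Two conventions, so that we all read the same thing: bond orders are Wiberg bond orders in the IAO basis and charges are IAO charges. And for the energies, unless something else is named, an energy here is an electronic energy at B3LYP-D3(BJ)/def2-SVP in the gas phase, and a barrier is counted from the minimum at the reactant end of the path.

We walk from the reactant end. What we look at is the distance of the aldehyde carbon from the amide oxygen, the state of its old bond to the methylene carbon, and the gap across which the small ring has to close. In the calculation, 25% into the stretch of the path in which the bonds change, the electronic energy at B3LYP-D3(BJ)/def2-SVP in the gas phase stands at 38.6 kcal/mol above the minimum at the reactant end of the path; C3-C8 is 2.25 Å long (bond order 0.03), C2-O4 is 1.90 Å long (0.24), C3-C2 is 1.79 Å long (0.82).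

Next we look at the same three contacts at the top of the profile. Is the formyl carbon by now held by oxygen, by carbon, or by both? And what does the ring-closing contact show? There, 62% into that stretch the energy stands at 73.7 kcal/mol; C3-C8 is 2.06 Å long (bond order 0.34), C2-O4 is 1.49 Å long (0.76), C3-C2 is 2.27 Å long (0.31).

On the place of the top, the transition state lies at 62% of the stretch of the path in which the bonds change, and judged by how far the bond changes have come, the transition state is central. For the ring closure against the new bond to oxygen, C2-O4 is further along than C3-C8 at the transition state. For the ring closure against the bond that is given up, at the transition state, C3-C8 is less advanced than C3-C2. As for the shape of the whole profile, the path runs in one stage.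

That brings us to the height. The path's own top corresponds to a barrier of 73.7 kcal/mol in electronic energy above the minimum at the reactant end of the path at B3LYP-D3(BJ)/def2-SVP in the gas phase. On the same geometries, the second functional yields a barrier of 75.4 kcal/mol in electronic energy above the minimum at the reactant end of the path at ωB97M-V/def2-TZVP//B3LYP-D3(BJ)/def2-SVP in the gas phase.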